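How far does the barrier of this step move between two kinds of calculation, and what should I allow for on a next step of its class?

Start with the groups around the reacting atoms, as drawn in `C=[CH:7][NH:2][C:4](C)(C)[CH:3](C)O>>C=[C-:7][NH+:2]=[C:4](C)C.C[CH2:3]O`. The reactant is a single molecule, an amino alcohol with a vinyl group on its nitrogen. C7 is the inner carbon of that vinyl group: it bears H7, a double bond to the terminal methylene carbon, and N2. N2 is a secondary amine nitrogen with one hydrogen, bonded to C7 and to C4. C4 has no hydrogen: it bears two methyl groups and is bonded to N2 and C3. C3 bears a methyl group, a hydroxyl group and one hydrogen. C7 and C3 are linked through N2 and C4.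

A class means here the same pattern of bonds that form, break or change their order, between the same elements; its members are steps of two public data sets, computed anew.

In this step one bond forms, C3-H7, and two bonds break, C7-H7 and C4-C3. C4-N2 rises to a double bond. H7 passes from C7 to C3, and the one molecule becomes two. One of them is the ethanol `C[CH2:3]O`, where C3 now bears the former H7 in place of its bond to C4. The other is `C=[C-:7][NH+:2]=[C:4](C)C`, which holds the new double bond between C4 and N2: C4 bears its two methyl groups, N2 bears its hydrogen and a formal positive charge, and C7, now without H7, bears a formal negative charge and still has its double bond to the methylene carbon.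

Electronic energies in the gas phase, barriers from the minimum at the reactant end of the path; both levels on geometries from B3LYP-D3(BJ)/def2-SVP. This step's barrier is 90.4 kcal/mol at M06-2X/def2-TZVP and 90.8 kcal/mol at ωB97M-V/def2-TZVP: it moves by +0.4 kcal/mol. The 48 steps of its class computed alike show +0.3 kcal/mol in the median for that change, eight of ten between -0.4 kcal/mol and +1.1 kcal/mol: this step lies inside that span. A small median move, +0.3 kcal/mol: what counts on a next step of this class computed alike is the allowance, 0.8 kcal/mol around the barrier at M06-2X/def2-TZVP with the median added: it held in eight of ten or more of these steps. For this step too the sum came within the allowance: 90.7 kcal/mol, 0.1 kcal/mol from its barrier at ωB97M-V/def2-TZVP; without the median added the miss is 0.4 kcal/mol; this step is itself among the 48 steps counted.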